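How far along its path does the saddle point of this step lie, and does the step go with its class?

Let us begin with the drawing itself and with what sits on the atoms that react: `CC(=O)N(C)c1ccc[c:4](-[c:6]2[n:8][o:5][c:2](=O)[o:9]2)c1>>CC(=O)N(C)c1ccc[c:4]([N:8]=[C:6]=[O:9])c1.O=[C:2]=[O:5]`.

The molecule on the left has two parts. One is a benzene ring, and C4 is one of its carbons. The two ring neighbours of C4 each carry a hydrogen. Beyond one of those neighbours stands the only other substituent of that ring, an amide nitrogen bearing a methyl group and an acetyl group. It is meta to C4, and none of its bonds appears among those that change. The second part is a five-membered ring of two carbons, two oxygens and one nitrogen. C4 is joined to one of its carbons, C6. Walk round this ring: C6 is joined to N8, N8 to O5, O5 to C2, C2 to O9, and O9 back to C6. C6 has the benzene ring as its one substituent. N8, O5 and O9 bear nothing outside the ring. C2 bears a carbonyl oxygen, the one exocyclic oxygen of the heterocycle. No hydrogen sits on any of these ring atoms.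

The step drawn here, read from left to right, is a loss of carbon dioxide from a dioxazolone to an isocyanate (the Lossen type).

Now follow the atoms from left to right. On the right, N8 sits on C4, and C6 stands between N8 and O9 in the isocyanate. C2 has gone off with O5 and its carbonyl oxygen as carbon dioxide. Take it bond by bond. C4-N8 forms, a new bond between the benzene ring and the nitrogen. C4-C6 breaks, and with it goes the link between the benzene ring and the heterocycle. N8-O5 breaks and C2-O9 breaks, which opens the heterocycle at two places and frees the unit around C2. C6-O9 rises to a double bond, the carbonyl end of the isocyanate. O5-C2 rises to a double bond, the new carbon-oxygen double bond of carbon dioxide. N8 stays attached to C6 on both sides of the arrow, and C4 changes partner from C6 to N8. The amide substituent passes through as drawn, untouched.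

How far a bond has come means the share that it has made of its change in Wiberg bond order between the path's two ends; energies are electronic, at B3LYP-D3(BJ)/def2-SVP, in the gas phase, counted from the minimum at the reactant end of the path. 42.1 kcal/mol is the barrier, -46.2 kcal/mol the reaction energy. The saddle point in numbers: C4-N8 2.15 Å (bond order 0.16), C4-C6 1.53 Å (bond order 0.85), N8-O5 1.93 Å (bond order 0.35) and C2-O9 2.15 Å (bond order 0.19). On the mean the four forming and breaking bonds have come 45% of their way at the saddle point; the 206 steps of its class computed alike show a median of 45%, eight of ten between 44% and 46%: this step lies at that median. Halved at the median of their reaction energies, -46.1 kcal/mol, these steps show a median of 45% at the saddle points of the more downhill half and of 45% in the other half: within a point of each other: in this class the two halves do not part; this step is of the more downhill half. Three classes, computed alike and ordered by their median reaction energies, each with that median and, behind it, the median of how far the bonds have come at its saddle points: this step's own class, 206 steps: -46.1 kcal/mol, 45%; 111 steps of the kind a Chapman rearrangement: -18.7 kcal/mol, 46%; 215 steps of the kind a loss of dinitrogen from a 2,5-disubstituted tetrazole to a nitrile imine: +18.9 kcal/mol, 68%. A next step of this step's class has one point to allow for around the class's median: eight of ten or more of its steps keep within that.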